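One bond has to be made and one broken in `C[Si:8](C)(C)[C:7](c1ccc(C(F)(F)F)cc1)=[O:5]>>C[Si:8](C)(C)[O:5][C:7]c1ccc(C(F)(F)F)cc1`. Si8-O5 forms. Si8-C7 breaks. The step drawn here, read from left to right, is a 1,2-shift of silicon from carbon to oxygen in an acylsilane.

The reactant `C[Si:8](C)(C)[C:7](=[O:5])c1ccc(C(F)(F)F)cc1` is that acylsilane. C7 is its carbonyl carbon, double-bonded to O5, and it carries two further groups. One of them is the silicon atom Si8, which bears three methyl groups and has C7 as its fourth neighbour. The other is a benzene ring, joined to C7 through one ring carbon. On that six-membered ring, at the position para to C7, stands a trifluoromethyl group. O5 is terminal in the reactant: its sole neighbour is C7. No atom of the drawn reactant carries a formal charge. The three reacting atoms are Si8, C7 and O5, and they are linked in a chain with C7 at its centre. The three methyl groups on Si8, the benzene ring and the trifluoromethyl group are drawn alike on both sides of the arrow, and none of their bonds stands among those that change.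

In the product `C[Si:8](C)(C)[O:5][C:7]c1ccc(C(F)(F)F)cc1`, the new bond is Si8-O5, and C7-O5 drops to a single bond. O5 now bears silicon and carbon. Si8 has O5 as its fourth neighbour, next to its three methyl groups. C7 bears O5 and the benzene ring alone, with no third substituent, and is drawn as a neutral divalent carbene carbon.

The geometries come from B3LYP-D3(BJ)/def2-SVP; the barriers, electronic energies in the gas phase, count from the reactant at its lowest located minimum. From M06-2X/def2-TZVP to ωB97M-V/def2-TZVP this step's barrier goes from 29.5 kcal/mol to 29.2 kcal/mol: by -0.3 kcal/mol. Its class, 41 steps computed alike, has a median of -0.2 kcal/mol for that change, with eight of ten from -0.5 kcal/mol to 0.0 kcal/mol: this step lies inside that span. Between M06-2X/def2-TZVP and ωB97M-V/def2-TZVP the class's median move is small, -0.2 kcal/mol: on a next step of this class computed alike it is the allowance that counts: 0.3 kcal/mol around the barrier at M06-2X/def2-TZVP with the median added, as in eight of ten or more of these steps. For this step the sum is 29.3 kcal/mol and the barrier at ωB97M-V/def2-TZVP 29.2 kcal/mol: 0.1 kcal/mol apart, within the allowance; taken as it is, the barrier at M06-2X/def2-TZVP misses that at ωB97M-V/def2-TZVP by 0.3 kcal/mol; this step is itself among the 41 steps counted.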